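Let us put the structures on the board. We start from `C=C(C)c1cccc(F)c1` and `CC(=O)OO`, and the reaction as drawn is `C[C:5](c1cccc(F)c1)=[CH2:3].C[C:10](=[O:4])[O:7][OH:9]>>C[C@:5]1(c2cccc(F)c2)[CH2:3][O:9]1.C[C:10]([OH:4])=[O:7]`. C5 carries a methyl group and a 3-fluorophenyl ring, C3 is a bare methylene end, and O9 carries H9 and is bonded to O7. Reading across the arrow, C3-O9 and C5-O9 form, O9-O7 and O9-H9 break, and H9-O4 forms.

Now we make one change. We swap the 3-fluorophenyl ring for a pentafluorophenyl ring, and the alkene becomes `[CH2:3]=[C:5](C)c1c(F)c(F)c(F)c(F)c1F`. The changed group stands directly on C5, an atom at which a new bond forms.

What should that do? The forecaster reasoned that the barrier would depend on how much electron density the double bond carries. It expected five fluorines to withdraw density from C5 and leave the double bond a weaker nucleophile. It argued that the two ortho fluorines would twist the ring out of the alkene plane and remove its conjugation with C5. The forecaster expected the 3-fluorophenyl member to have the lower barrier. It guessed a figure for the gap between the two barriers.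

One convention for all that comes next: energies are given in electronic energy at ωB97M-V/def2-TZVP//B3LYP-D3(BJ)/def2-SVP in the gas phase, unless something else is named, and a barrier is counted from the separated molecules. On the direction, the blind forecast that the 3-fluorophenyl member would have the lower barrier holds: the barrier in electronic energy above the separated molecules at ωB97M-V/def2-TZVP//B3LYP-D3(BJ)/def2-SVP in the gas phase for the pentafluorophenyl member, 24.5 kcal/mol, is higher than that for the 3-fluorophenyl member, 23.0 kcal/mol. The blind forecast of 2.5 kcal/mol for the gap by which the 3-fluorophenyl member would lie below the other, both barriers taken in electronic energy above the separated molecules at ωB97M-V/def2-TZVP//B3LYP-D3(BJ)/def2-SVP in the gas phase, came out 1.0 kcal/mol too large, which counts as a hit. The barrier in electronic energy above the separated molecules at ωB97M-V/def2-TZVP//B3LYP-D3(BJ)/def2-SVP in the gas phase of the 3-fluorophenyl member lies 1.5 kcal/mol below that of the pentafluorophenyl member.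

Now the transition states, one bond at a time. The ring stands on C5. The bond to ask about now is C5-O9. C5-O9 at the transition state of the pentafluorophenyl member, 2.17 Å, is shorter than that bond at the transition state of the 3-fluorophenyl member, 2.34 Å. Bond orders are Wiberg bond orders in the IAO basis, at B3LYP-D3(BJ)/def2-SVP. Counting how far that bond has come, the share of its change in bond order that C5-O9 has made at the transition state of the pentafluorophenyl member, 27%, is larger than that at the transition state of the 3-fluorophenyl member, 20%. We turn to H9, on its way to O4: H9-O4 at the transition state of the 3-fluorophenyl member, 1.64 Å, is longer than that bond at the transition state of the pentafluorophenyl member, 1.58 Å. The two members are about the same in the C3-O9 distance, the O9-H9 distance, the O9-O7 distance, the share of its change in bond order that C3-O9 has made, the share of its change in bond order that H9-O4 has made, the share of its change in bond order that O9-H9 has made and the share of its change in bond order that O9-O7 has made, all at the transition state.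

Let us now compare the bonds within each member. At the transition state of the 3-fluorophenyl member, H9-O4 is less advanced than C3-O9, and at the transition state of the 3-fluorophenyl member, H9-O4 and O9-H9 are about equally far along. At the transition state of the pentafluorophenyl member, C3-O9 is further along than H9-O4, and H9-O4 and O9-H9 are about equally far along at the transition state of the pentafluorophenyl member. At the transition state of the 3-fluorophenyl member, C5-O9 is less advanced than O9-O7.

Where does the step stand on its path, and where does it end? The transition state is early in both members. At the product end of the path, the reaction energy in electronic energy between the separate, relaxed molecules of the two sides at ωB97M-V/def2-TZVP//B3LYP-D3(BJ)/def2-SVP in the gas phase for the pentafluorophenyl member, -49.9 kcal/mol, and that for the 3-fluorophenyl member, -50.7 kcal/mol, are about the same.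

Does the C5-O9 distance at the transition state go along with the barrier here?

In this pair the lower barrier in electronic energy above the separated molecules at ωB97M-V/def2-TZVP//B3LYP-D3(BJ)/def2-SVP in the gas phase goes with the longer C5-O9 distance at the transition state.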